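`C=[CH:4][O:7][CH2:1][N:9](C)CN`

Take the bonds that have to be made and broken at C1, C4, O7 and N9, and read them off the reaction: `C=[CH:4][O:7][CH2:1][N:9](C)CN>>[O:7]=[CH2:1].C=[CH:4][N:9](C)CN`. The steps classed with this one are steps that start from one molecule, taken from two public data sets and computed anew; they share one pattern of bonds with it: a carbon-nitrogen bond forms, a carbon-nitrogen bond breaks, a carbon-oxygen bond breaks and a carbon-oxygen single bond becomes a double bond. The class takes in which changing bonds share an atom and leaves out all else in a structure; in size the members go up to 10 non-hydrogen atoms.

What do you have in the reactant? One open chain. At one end stands a vinyl group, whose inner carbon C4 bears one hydrogen and is double-bonded to a terminal methylene. C4 is joined to O7, and O7 to C1, a methylene carbon that links O7 to N9. And N9? It is a tertiary amine nitrogen: besides C1 it bears a methyl group and an aminomethyl group, which ends in a primary amine.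

Now the changes, all in the same step. N9-C4 forms. C4-O7 breaks, and C1-N9 breaks. C1-O7 rises to a double bond. At the saddle point C1, C4, O7 and N9 form a ring of four atoms.

What comes out? Two molecules. One is formaldehyde, where C1 bears two hydrogens and O7 as its carbonyl oxygen. The other is a tertiary amine in which C4 bears N9 where it once bore oxygen, and the vinyl group now stands on that nitrogen.

Geometries from B3LYP-D3(BJ)/def2-SVP; on them electronic energies in the gas phase, barriers from the minimum at the reactant end of the path. 54.1 kcal/mol at M06-2X/def2-TZVP, 53.0 kcal/mol at ωB97M-V/def2-TZVP: this step's barrier moves by -1.1 kcal/mol between the two. The 128 steps of its class computed alike show -2.5 kcal/mol in the median for that change, eight of ten between -3.8 kcal/mol and -1.5 kcal/mol: this step lies over the upper end of that span. An estimate for a next step of the class computed alike: its barrier at M06-2X/def2-TZVP and the class's median on top, 1.3 kcal/mol either way, for the barrier at ωB97M-V/def2-TZVP; eight of ten or more of the counted steps bear that out. Taken as it is, this step's barrier at M06-2X/def2-TZVP misses the one at ωB97M-V/def2-TZVP by 1.1 kcal/mol; the sum with the median, 51.6 kcal/mol, is 1.4 kcal/mol off, outside the allowance; here the barrier at M06-2X/def2-TZVP taken as it is lies nearer than the sum. This step belongs to the 128 steps counted.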